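`CO[B:7](OC)[CH2:3]/[CH:1]=[CH:8]/Cl.FC[CH:4]=[O:6]`

Six atoms make up the ring in which the bonds change, B7, C3, C1, C8, C4 and O6, in this reaction: `CO[B:7](OC)[CH2:3]/[CH:1]=[CH:8]/Cl.FC[CH:4]=[O:6]>>CO[B:7](OC)[O:6][C@H:4](CF)[C@@H:8](Cl)[CH:1]=[CH2:3]`. At the saddle point they lie in a boat. One molecule is an allylic boronate: boron B7 carries two methoxy groups and the methylene carbon C3, C3 is joined to C1, and C1 is double-bonded to C8, which bears a chlorine atom. The other molecule is fluoroacetaldehyde, with O6 as its carbonyl oxygen and C4 as its carbonyl carbon, which bears a hydrogen and a fluoromethyl group. In one step, C8-C4 forms between the chlorine-bearing alkene carbon and the carbonyl carbon, B7-O6 forms between boron and the carbonyl oxygen, and C3-B7 breaks. In the same step, C1-C3 rises to a double bond, while C8-C1 and O6-C4 each drop to a single bond. In the product, C3 is a terminal alkene carbon, C8 and C4 are new stereocentres joined to each other, and boron B7 bears three oxygen atoms, O6 among them.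

37 reactions that we have computed ourselves make up a card (the numbers of one class's reactions, counted together) of this reaction's class: each is, as drawn, an allylboration of an aldehyde; without exception they pair 2-allyl-1,3,2-dioxaborolane with an aliphatic aldehyde, or a dimethyl allylic boronate with an aliphatic aldehyde or oxazole-2-carbaldehyde; where a reaction has more than one path, the card counts the one that passes through a boat-shaped saddle point. At ωB97M-V/def2-TZVP//B3LYP-D3(BJ)/def2-SVP in the gas phase, all energies are electronic; a barrier counts from the separated molecules. The card's barriers: median 11.7 kcal/mol; eight in ten from 9.1 kcal/mol to 14.3 kcal/mol. As an estimate for a member left out, the median of the others has a mean absolute error of 1.8 kcal/mol; for 62% of the members it lies within two kcal/mol. The estimate for this reaction is 11.7 kcal/mol: the median of the members beside it. This reaction's calculated barrier is 13.3 kcal/mol. This barrier lies inside the span in which eight of ten of the card's barriers lie. 1.6 kcal/mol too low: so the estimate came out, a miss about as large as the card's mean error of 1.8 kcal/mol. At the saddle point, eight of ten of the card's reactions show C8-C4 at 2.22 Å to 2.38 Å; estimate 2.28 Å, calculation 2.24 Å; eight of ten of the card's reactions show B7-O6 at 1.52 Å to 1.62 Å; estimate 1.56 Å, calculation 1.57 Å; eight of ten of the card's reactions show C3-B7 at 1.72 Å to 1.81 Å; estimate 1.77 Å, calculation 1.79 Å.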